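Student: If a paper quotes a barrier for the addition of `C[Si](C)(C)N=[N+]=[N-]` to `C=CC=O`, how far does that number depend on the level named beside it?

Tutor: Start with the drawn structures. In `C[Si](C)(C)[N:9]=[N+:5]=[N-:1]` three nitrogen atoms stand in a row. N9 carries the trimethylsilyl group, N5 in the middle carries the formal positive charge, and N1 at the open end carries the formal negative charge. In `O=C[CH:7]=[CH2:4]` the carbon-carbon double bond runs between C7 and C4. C7 bears the aldehyde group, and C4 is the methylene end with nothing but hydrogen on it.

Now look at the product, `C[Si](C)(C)[N:9]1[N:5]=[N:1][CH2:4][C@@H:7]1C=O`. N9 is joined to C7 and N1 is joined to C4, so two new bonds form: N9-C7 forms and N1-C4 forms. The silyl group and the aldehyde group end up on neighbouring ring atoms. C7-C4 drops to a single bond, and so does N9-N5. The formal charges on N5 and N1 are gone. At the saddle point the reacting atoms form a ring of five atoms, and the aldehyde's carbonyl group is s-trans to the reacting C7-C4 bond.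

That leaves the energy questions. How high is the climb from the two free molecules to this saddle point, and how does the answer read when other levels are applied to the same optimised structures? One convention before any value: unless something else is named, an energy here is an electronic energy at B3LYP-D3(BJ)/def2-SVP in the gas phase, and a barrier is counted from the separated molecules.

At the level of the geometries themselves, the calculation finds an 11.9 kcal/mol barrier in electronic energy above the separated molecules at B3LYP-D3(BJ)/def2-SVP in the gas phase. For the whole step it yields a -18.7 kcal/mol reaction energy in electronic energy between the separate, relaxed molecules of the two sides at B3LYP-D3(BJ)/def2-SVP in the gas phase.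

Every further level is a single point on those structures. Keep the basis set and take another level's name beside it: in electronic energy in the gas phase, the change from B3LYP-D3(BJ)/def2-SVP to ωB97X-D/def2-SVP//B3LYP-D3(BJ)/def2-SVP raises the barrier, counted from the separated molecules, by 4.1 kcal/mol.

Next come the three levels with the triple-zeta basis set. With the starting level's own name kept, the saddle point stands at a 17.3 kcal/mol barrier in electronic energy above the separated molecules at B3LYP-D3(BJ)/def2-TZVP//B3LYP-D3(BJ)/def2-SVP in the gas phase. As for the difference, in electronic energy in the gas phase, the change from B3LYP-D3(BJ)/def2-SVP to B3LYP-D3(BJ)/def2-TZVP//B3LYP-D3(BJ)/def2-SVP raises the barrier, counted from the separated molecules, by 5.4 kcal/mol. The step as a whole comes out as a -11.6 kcal/mol reaction energy in electronic energy between the separate, relaxed molecules of the two sides at B3LYP-D3(BJ)/def2-TZVP//B3LYP-D3(BJ)/def2-SVP in the gas phase.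

The next name in the row brings a 15.5 kcal/mol barrier in electronic energy above the separated molecules at PBE0-D3(BJ)/def2-TZVP//B3LYP-D3(BJ)/def2-SVP in the gas phase. Against the geometries' own level, in electronic energy in the gas phase, the change from B3LYP-D3(BJ)/def2-SVP to PBE0-D3(BJ)/def2-TZVP//B3LYP-D3(BJ)/def2-SVP raises the barrier, counted from the separated molecules, by 3.6 kcal/mol.

The remaining level assigns the same saddle point a 20.9 kcal/mol barrier in electronic energy above the separated molecules at M06-2X/def2-TZVP//B3LYP-D3(BJ)/def2-SVP in the gas phase. Here, in electronic energy in the gas phase, the change from B3LYP-D3(BJ)/def2-SVP to M06-2X/def2-TZVP//B3LYP-D3(BJ)/def2-SVP raises the barrier, counted from the separated molecules, by 9.0 kcal/mol.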